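`C[C:6]1=[N:2]C[CH:8]=[C:9](O)N1`

Let us start with the ring in which the bonds change. At the saddle point the reacting atoms form a ring of four: C6, N2, C8 and C9. We draw the starting material, `C[C:6]1=[N:2]C[CH:8]=[C:9](O)N1`, and mark them. C6 carries the methyl group and is doubly bonded to N2. C9 carries the hydroxyl group and is doubly bonded to C8. A methylene group links N2 to C8 on one side of the ring, and an amine nitrogen links C9 to C6 on the other side.

Now we draw the product, `C[C:6]12N[C:9]1(O)[CH:8]1C[N:2]21`. The bond C9-C6 forms, and the bond C8-N2 forms. The bond C9-C8 drops to a single bond, and C6-N2 drops to a single bond. So two double bonds that face each other across one ring are traded for two new single bonds, and the single ring becomes a cage of small fused rings.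

The saddle point and the minima on both sides of it come from optimisation at B3LYP-D3(BJ)/def2-SVP; every other level we discuss is a single point on those geometries. Before any energy goes on the board we fix our convention: what follows is electronic energy at B3LYP-D3(BJ)/def2-SVP in the gas phase wherever nothing else is named, with each barrier counted from the minimum at the reactant end of the path.

What is open, then? How high does the saddle point stand above the starting ring? And how does that height move when we keep the geometries and change the level?

We take the shifts one level after another. We begin by taking away the correction within the geometry's own level: at B3LYP-D3(BJ)/def2-SVP, in electronic energy, the D3(BJ) dispersion term moves the barrier, counted from the minimum at the reactant end of the path, by 0.2 kcal/mol, which counts as about the same. Next we go to another level on the same geometries: in electronic energy in the gas phase, the change from B3LYP-D3(BJ)/def2-SVP to M06-2X/def2-TZVP//B3LYP-D3(BJ)/def2-SVP lowers the barrier, counted from the minimum at the reactant end of the path, by 1.2 kcal/mol. For the remaining level, in electronic energy in the gas phase, the change from B3LYP-D3(BJ)/def2-SVP to ωB97M-V/def2-TZVP//B3LYP-D3(BJ)/def2-SVP lowers the barrier, counted from the minimum at the reactant end of the path, by 2.7 kcal/mol.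

With the shifts on the board, we write the barriers themselves beside them in the same order, and the calculation gives them as follows: on the geometries optimised at B3LYP-D3(BJ)/def2-SVP, the saddle point's and those of the minima on both sides, the barrier in electronic energy above the minimum at the reactant end of the path in the gas phase comes to 105.5 kcal/mol at B3LYP-D3(BJ)/def2-SVP, 105.7 kcal/mol at B3LYP/def2-SVP, 104.3 kcal/mol at M06-2X/def2-TZVP and 102.8 kcal/mol at ωB97M-V/def2-TZVP.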